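Exam question: what barrier and what reaction energy does this step have at each level of theory, once the structures from one optimisation are kept?

The ring of atoms in which the bonds change can be read off the reaction as drawn, `CO[C:5]1=[CH:2]C[CH:9]=[CH:6]1.CCC[CH:1]=[O:4]>>CCC[C@H:1]1[C@@H:9]2C[C@@H:2]([C:5](OC)=[CH:6]2)[O:4]1`: it runs through C1, O4, C2, C5, C6 and C9. At the saddle point these reacting atoms form a ring of six atoms, and the transition state is endo, with the propyl group as reference. As drawn, from left to right, this step is a hetero-Diels-Alder reaction of a diene with a heterodienophile.

In the diene, a five-membered ring carries the methoxy group on C5 and has double bonds at C5-C2 and C9-C6, while a methylene group links C2 to C9. In the other molecule, the propyl group stands on C1, which is doubly bonded to O4. Two bonds form, C9-C1 and C2-O4. C6-C5 rises to a double bond. C9-C6, C5-C2 and C1-O4 each drops to a single bond.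

The saddle point and the minima on both sides were optimised at B3LYP-D3(BJ)/def2-SVP in the gas phase, and every other level is a single point on those structures. How high is the barrier at each level? How far does each single point stand from the geometry's own level?

Energies are given in electronic energy at B3LYP-D3(BJ)/def2-SVP in the gas phase and a barrier is counted from the separated molecules, unless something else is named. The geometry's own level opens the account, and the calculation gives a 20.9 kcal/mol barrier at B3LYP-D3(BJ)/def2-SVP in the gas phase, in electronic energy, above the separated molecules. A single point within the same family of functional delivers a 26.5 kcal/mol barrier at B3LYP/6-31G(d)//B3LYP-D3(BJ)/def2-SVP in the gas phase, in electronic energy, above the separated molecules. A second functional, on the basis set of the optimisation, brings an 18.1 kcal/mol barrier at PBE0-D3(BJ)/def2-SVP//B3LYP-D3(BJ)/def2-SVP in the gas phase, in electronic energy, above the separated molecules. That functional with its other basis set yields a 20.3 kcal/mol barrier at PBE0-D3(BJ)/def2-TZVP//B3LYP-D3(BJ)/def2-SVP in the gas phase, in electronic energy, above the separated molecules. A further functional on that basis set ends the series with a 25.8 kcal/mol barrier at M06-2X/def2-TZVP//B3LYP-D3(BJ)/def2-SVP in the gas phase, in electronic energy, above the separated molecules.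

Now the reaction energies, in the same order of levels. The optimisation's level gives a reaction energy of -9.2 kcal/mol at B3LYP-D3(BJ)/def2-SVP in the gas phase, in electronic energy, between the separate, relaxed molecules of the two sides. The single point of the same family returns a reaction energy of -3.3 kcal/mol at B3LYP/6-31G(d)//B3LYP-D3(BJ)/def2-SVP in the gas phase, in electronic energy, between the separate, relaxed molecules of the two sides. Next comes a reaction energy of -17.5 kcal/mol at PBE0-D3(BJ)/def2-SVP//B3LYP-D3(BJ)/def2-SVP in the gas phase, in electronic energy, between the separate, relaxed molecules of the two sides. Then the calculation arrives at a reaction energy of -13.0 kcal/mol at PBE0-D3(BJ)/def2-TZVP//B3LYP-D3(BJ)/def2-SVP in the gas phase, in electronic energy, between the separate, relaxed molecules of the two sides. The series closes with a reaction energy of -10.0 kcal/mol at M06-2X/def2-TZVP//B3LYP-D3(BJ)/def2-SVP in the gas phase, in electronic energy, between the separate, relaxed molecules of the two sides.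

What remains is the shift of each barrier against the geometry's own level. For the single point of the same family, in electronic energy in the gas phase, the change from B3LYP-D3(BJ)/def2-SVP to B3LYP/6-31G(d)//B3LYP-D3(BJ)/def2-SVP raises the barrier, counted from the separated molecules, by 5.6 kcal/mol. For the second functional, in electronic energy in the gas phase, the change from B3LYP-D3(BJ)/def2-SVP to PBE0-D3(BJ)/def2-SVP//B3LYP-D3(BJ)/def2-SVP lowers the barrier, counted from the separated molecules, by 2.8 kcal/mol. With its other basis set, in electronic energy in the gas phase, the change from B3LYP-D3(BJ)/def2-SVP to PBE0-D3(BJ)/def2-TZVP//B3LYP-D3(BJ)/def2-SVP moves the barrier, counted from the separated molecules, by 0.6 kcal/mol: the two values count as about the same. For the remaining level, in electronic energy in the gas phase, the change from B3LYP-D3(BJ)/def2-SVP to M06-2X/def2-TZVP//B3LYP-D3(BJ)/def2-SVP raises the barrier, counted from the separated molecules, by 4.9 kcal/mol.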